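`C[CH:8]([CH3:2])[S@@+:5](C)[CH-:9]c1ccoc1`

Start with sulfur. S5 carries a formal positive charge and three carbons: a methyl group, the isopropyl carbon C8, and C9, which bears the formal negative charge and a furan ring. C8 holds two methyl groups, and one of them is C2, the carbon that carries the hydrogen H2.

Written out, the step is `C[CH:8]([CH3:2])[S@@+:5](C)[CH-:9]c1ccoc1>>C[CH:8]=[CH2:2].C[S:5][CH2:9]c1ccoc1`.

Walk along the chain from C9: first S5, then C8, then C2, then H2. The hydrogen that C9 picks up comes from a methyl group of the isopropyl unit, and the methyl group on sulfur stays as it is. On the drawing, H2-C9 forms, while H2-C2 and C8-S5 break. C2-C8 rises to a double bond, which gives the alkene. S5 leaves with its methyl group and with C9, now a plain carbon between sulfur and the furan ring, and the ring itself comes through unchanged.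

The step drawn here, read from left to right, is an alpha',beta elimination of a free sulfonium ylide over five centres, the ylide carbon taking the beta hydrogen, giving an alkene and a sulfide.

Anyone planning around a reagent like this wants two numbers. How high is the climb to the saddle point? How much energy separates the ylide from the two products? And what do other levels of theory give for those same two quantities?

The setting, unless another is named: electronic energy, B3LYP-D3(BJ)/def2-SVP, the gas phase, with a barrier measured from the reactant at its lowest located minimum. The saddle point and the minima on both sides were optimised at B3LYP-D3(BJ)/def2-SVP, and every other level here is a single point on those geometries.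

For the climb, the calculation finds a barrier that comes to 13.0 kcal/mol in electronic energy above the reactant at its lowest located minimum at B3LYP-D3(BJ)/def2-SVP in the gas phase. On the product side stands a reaction energy of -23.3 kcal/mol in electronic energy between the separate, relaxed molecules of the two sides at B3LYP-D3(BJ)/def2-SVP in the gas phase.

Now the second level. Its climb comes out as a barrier that comes to 12.5 kcal/mol in electronic energy above the reactant at its lowest located minimum at B3LYP/def2-SVP//B3LYP-D3(BJ)/def2-SVP in the gas phase. For the products, the entry is a reaction energy of -31.2 kcal/mol in electronic energy between the separate, relaxed molecules of the two sides at B3LYP/def2-SVP//B3LYP-D3(BJ)/def2-SVP in the gas phase. With B3LYP-D3(BJ)/def2-SVP as the reference, B3LYP/def2-SVP//B3LYP-D3(BJ)/def2-SVP moves the barrier, counted from the reactant at its lowest located minimum, by no more than 0.5 kcal/mol, in electronic energy in the gas phase: the two values count as about the same.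

That leaves the third level, a functional with a different name. Here the climb is a barrier that comes to 18.5 kcal/mol in electronic energy above the reactant at its lowest located minimum at ωB97X-D/def2-SVP//B3LYP-D3(BJ)/def2-SVP in the gas phase. Its product side stands at a reaction energy of -24.5 kcal/mol in electronic energy between the separate, relaxed molecules of the two sides at ωB97X-D/def2-SVP//B3LYP-D3(BJ)/def2-SVP in the gas phase. With B3LYP-D3(BJ)/def2-SVP as the reference, ωB97X-D/def2-SVP//B3LYP-D3(BJ)/def2-SVP gives a barrier, counted from the reactant at its lowest located minimum, that is 5.5 kcal/mol higher, in electronic energy in the gas phase.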